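A: The drawing holds a pair of cyclohexane rings, each bearing a phenyl group, and a chain of nitrogen, sulfonyl, nitrogen, sulfonyl, nitrogen joins them. The chain enters each cyclohexane at the carbon next to the phenyl-bearing carbon.

B: Here is the molecule: `S(=O)([NH:1][C@@H:4]1[C@@H:5]([c:7]2ccccc2)[CH2:2][CH2:8][CH2:6][CH2:3]1)(=O)NS(=O)(=O)N[C@@H]1[C@H](c2ccccc2)CCCC1` The labelled ring, C4-C3-C6-C8-C2-C5, is the moving part.

A: The motion is a cyclohexane ring leaving its chair.

B: N1 on C4 is axial and C7 on C5 is axial in the starting chair. The path starts from this chair, which need not be the lower one.

A: From the chair the ring passes to a twist-boat.

B: Both geometries and energies stem from OrbMol v2 (a neural network potential).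

A: The forecaster saw only the drawing and the motion. The forecaster read the start as the unfavourable chair of this trans ring, with N1 and C7 on opposite faces, each crowded by syn-axial hydrogens and the phenyl paying the most. Flexing was thought to carry the dihedral angle between N1 and C7 from nearly anti toward gauche, relieving much of that crowding for only a mild gauche penalty. The forecaster also counted on phenyl rotation and on a small attraction in the twist-boat, between the hydrogen on the sulfonyl-bearing nitrogen and the aromatic face of C7 or a nearby oxygen, while the long chain and distant cyclohexyl unit were judged to contribute little. Torsional eclipsing around C3, C6, C8 and C2 still had to be paid in the transition region, only partly offset by the early release of axial strain. The forecaster therefore placed both the barrier and the twist-boat below the costs of the unsubstituted ring.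

B: Now the calculation. The scale is gas-phase electronic energy, from the first minimum.

A: The calculation returns a climb of 8.6 kcal/mol to the saddle point.

B: One initial conformer underlies the barrier.

A: For the barrier the guess stood at 9.0 kcal/mol, 0.4 kcal/mol too high.

B: The step ends 5.9 kcal/mol above its start. The profile also gives 2.7 kcal/mol for the reverse step.

A: The guess for end minus start, 3.0 kcal/mol, turned out 2.9 kcal/mol too low.

B: The total pucker of the ring reads 0.56 Å at the saddle, against 0.56 Å in the chair and 0.72 Å in the twist-boat.

A: The potential approximates ωB97M-V/def2-TZVPD.

B: The ring coordinates complete the picture of this path. Other ways out of this chair, and the other chair, were not computed.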